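The methylthio member: `C[C:1]1=[N+:3]([O-:7])CCC1.CS[C:4]#[C:5]C>>CS[C:4]1=[C:5](C)[C@:1]2(C)CCC[N:3]2[O:7]1`

The ethyl member: `C[C:1]1=[N+:3]([O-:7])CCC1.CC[C:4]#[C:5]C>>CC[C:4]1=[C:5](C)[C@@:1]2(C)CCC[N:3]2[O:7]1`

The two reactions drawn here belong to one class: read from left to right, each is a 1,3-dipolar cycloaddition of a nitrone to an alkyne.

Both reactions start from one cyclic nitrone, `C[C:1]1=[N+:3]([O-:7])CCC1`. Its five-membered ring consists of C1, N3 and three methylene carbons. C1 bears a methyl group and is joined to N3 by a double bond, and N3 bears O7; N3 carries the positive formal charge and O7 the negative one. The partner in each reaction is an internal alkyne with the triple bond C5-C4 and a methyl group on C5. In both reactions two bonds form, C1-C5 and O7-C4. C1-N3 drops to a single bond, C5-C4 is a double bond in the product, and the product carries no formal charges. The one group that is changed sits on C4, an atom that gains a bond: in the methylthio member, `C[C:5]#[C:4]SC`, a methylthio group is attached to C4 through sulfur; in the ethyl member, `C[C:5]#[C:4]CC`, an ethyl group is attached through its methylene carbon. The products, `CS[C:4]1=[C:5](C)[C@:1]2(C)CCC[N:3]2[O:7]1` and `CC[C:4]1=[C:5](C)[C@@:1]2(C)CCC[N:3]2[O:7]1`, are bicyclic: a new five-membered ring of C1, C5, C4, O7 and N3 shares the C1-N3 bond with the ring of the nitrone.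

The level and the medium stay the same throughout: B3LYP-D3(BJ)/def2-SVP, in the gas phase; both kinds of energy rest on the geometries computed at B3LYP-D3(BJ)/def2-SVP, and the harmonic frequencies are computed there too; a barrier means, for both members, the height above the separated molecules; a gap is called only where it is larger than 1.0 kcal/mol; 298.15 K and 1 atm, ideal gas, are the conditions of the free energies; two freely moving molecules have become one body at the saddle point, which trades translation and rotation for vibration, and the free energy counts this trade where the electronic energy does not.

In electronic energy the barrier is 9.4 kcal/mol for the methylthio member and 11.8 kcal/mol for the ethyl member; the methylthio member's is the lower by 2.4 kcal/mol.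

The methylthio member comes to a barrier of 25.1 kcal/mol in free energy, the ethyl member to one of 27.4 kcal/mol: the methylthio member has the lower barrier, by 2.3 kcal/mol.

The methylthio member's barrier moves by +15.7 kcal/mol from electronic energy to free energy, the ethyl member's by +15.6 kcal/mol; the gap between the two, counted as the ethyl member's barrier less the methylthio member's, changes from +2.4 kcal/mol to +2.3 kcal/mol, by 0.1 kcal/mol.

Among 332 counted pairs that 337 reactions of the class form, the same change of the kind of energy moves a barrier by 13.5 kcal/mol in the median and a pair's gap by 0.4 kcal/mol, sizes without sign; eight of ten gaps move by 0.9 kcal/mol or less; counted over the 222 pairs whose gap is called in electronic energy: the same order in free energy in 196, the other order in none, too close to call in 26; this pair is among those counted.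

With a further pair of the class in view, what the gap is in electronic energy serves as the estimate in free energy, and eight of ten stay within 0.9 kcal/mol of that; a barrier by itself moves by 13.5 kcal/mol in the median, at least twice as far as a gap (0.4 kcal/mol); none of these numbers says how accurate the harmonic treatment is.

With 0.1 kcal/mol, the move of this pair's gap lies within the allowance of 0.9 kcal/mol; the order of the two holds, with the methylthio member the lower in electronic energy as in free energy.

How often such an estimate holds was counted on some computed cases of the class; for further cases it may hold less often.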